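Which atoms and bonds change when the two molecules of `C[CH:2]=[C:3]=O.O=[C:9]=[CH:5]C(F)(F)F>>C[C@H:2]1[C:3](=O)[C@H:5](C(F)(F)F)[C:9]1=O` join? A methyl group and one hydrogen sit on C2 of `C[CH:2]=[C:3]=O`, next to C3, which carries a doubly bonded oxygen; a trifluoromethyl group and one hydrogen sit on C5 of `O=[C:9]=[CH:5]C(F)(F)F`, next to C9, which also carries a doubly bonded oxygen.

The step drawn here, read from left to right, is a [2+2] cycloaddition of two ketenes to a cyclobutane-1,3-dione.

Each of the two starting molecules is a ketene, with C3 and C9 as the central carbons and C2 and C5 as the end carbons that bear the substituents. The product `C[C@H:2]1[C:3](=O)[C@H:5](C(F)(F)F)[C:9]1=O` has a four-membered ring of carbon atoms. Two bonds form: C2-C9 joins the methyl-bearing carbon to the central carbon of the other molecule, and C3-C5 joins the central carbon C3 to the carbon that bears the trifluoromethyl group. C2-C3 drops to a single bond, and C5-C9 drops to a single bond, which means that both carbon-carbon double bonds of the ketenes are gone. C3 and C9 are the two carbonyl carbons of the ring. C2 now has four single bonds, to its methyl group, its hydrogen, C3 and C9; C5 has four single bonds, to its trifluoromethyl group, its hydrogen, C3 and C9. The product as drawn has a defined stereocentre at each of C2 and C5.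

The energies are electronic, in the gas phase; each reaction energy is taken between the separate, relaxed molecules of the two sides; one set of geometries, optimised at B3LYP-D3(BJ)/def2-SVP, serves both levels. From B3LYP-D3(BJ)/def2-SVP to B3LYP-D3(BJ)/def2-TZVP this step's reaction energy goes from -27.7 kcal/mol to -20.0 kcal/mol: a shift of +7.7 kcal/mol. For this class (52 counted steps), the same change of level shifts the reaction energy by +6.9 kcal/mol in the median, by +6.0 kcal/mol to +8.0 kcal/mol in eight of ten; this step is not among those counted; it lies inside that span. For a further step in this class, add 6.9 kcal/mol to its reaction energy at B3LYP-D3(BJ)/def2-SVP to estimate the one at B3LYP-D3(BJ)/def2-TZVP, give or take 1.1 kcal/mol, as far as that span reaches from the median; it is the shift's spread that the margin measures: how near either level comes to the true value is another matter. Applied to this step, the rule turns -27.7 kcal/mol into -20.8 kcal/mol (plus 6.9 kcal/mol); the calculation at B3LYP-D3(BJ)/def2-TZVP has -20.0 kcal/mol, a gap of 0.8 kcal/mol, inside the margin. B3LYP-D3(BJ)/def2-TZVP puts this step's reaction energy too high: on the same geometries ωB97M-V/def2-TZVP gives -26.4 kcal/mol.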